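You are looking at a hydroxyl group on one end of a carbon-carbon double bond and an amide group on the other end: `N[C:2](=[O:6])/[CH:4]=[CH:3]/O>>N[C:2]1=[CH:4][CH:3](O)[O:6]1`. This step is classed by the bonds that change in it: a carbon-oxygen bond forms, a carbon-carbon single bond becomes a double bond, a carbon-carbon double bond becomes a single bond and a carbon-oxygen double bond becomes a single bond; the other members are steps that start from one molecule, taken from a public data set and computed anew, that share this pattern. Membership goes by the changing bonds and by which of them share an atom, not by what else the molecule bears; the largest member has 8 non-hydrogen atoms. What is the starting molecule? It is one open chain. C3 bears the hydroxyl group and one hydrogen, and it is doubly bonded to C4. C4 bears one hydrogen and is singly bonded to C2, the carbonyl carbon of the amide group. C2 carries the amino group and is doubly bonded to O6. The double bonds C3-C4 and C2-O6 therefore stand on either side of the single bond C2-C4. Which new bond does the step make? C3-O6 forms, between the carbonyl oxygen and the carbon that bears the hydroxyl group. And what becomes of the other three bonds? C3-C4 drops to a single bond, C2-C4 rises to a double bond, and C2-O6 drops to a single bond. What is new in the product? A ring of O6, C2, C4 and C3 now stands, closed by C3-O6. In it C3 bears the hydroxyl group and one hydrogen, and C2 bears the amino group and its new double bond to C4. Measured from the minimum at the reactant end of the path, the two barriers share one level, B3LYP-D3(BJ)/def2-SVP in the gas phase, which also gave geometries and harmonic frequencies; in this class one molecule passes through the saddle point. Zero-point energy is what a molecule's vibrations keep at absolute zero; a barrier takes in its change from starting point to saddle point. This step's barrier is 44.9 kcal/mol in electronic energy and 44.3 kcal/mol with zero-point energy: a correction of -0.6 kcal/mol. Counted over 108 of the class's steps, the correction has a median of -0.9 kcal/mol; the middle four fifths reach from -1.6 kcal/mol to -0.3 kcal/mol; the step told here lies inside that range. On a further step of the class take 0.9 kcal/mol off the electronic barrier and keep a margin of 0.7 kcal/mol: that held in at least four of five counted steps. On this step the rule predicts 44.0 kcal/mol, the calculation finds 44.3 kcal/mol, 0.3 kcal/mol away, inside the margin.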